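Which way round does the triple bond of `C#COC` add to `CCC(=C=O)C(C)=O`, and how high is the barrier each way?

Both ways start from the same two molecules, `CC[C:10](=[C:9]=[O:8])[C:2](C)=[O:7]` and `CO[C:6]#[CH:4]`. The ketene carbon is C9, bonded to O8 and C10. C10 also bears the ethyl group and the acyl carbon C2, and C2 carries the methyl group and the acyl oxygen O7. The partner has its hydrogen on C4 and its methoxy group on C6. Each way links O7 and C9 to the two carbons of the triple bond. No atom is lost: every atom of both molecules ends up in the product. Each product has a six-membered ring with one oxygen in it. On both ways O7-C2 drops to a single bond, C2-C10 rises to a double bond, C10-C9 drops to a single bond and C4-C6 drops to a double bond.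

The fork lies in which carbon of the triple bond goes where. One path puts the substituted carbon at the acyl oxygen: `CC[C:10](=[C:9]=[O:8])[C:2](C)=[O:7].CO[C:6]#[CH:4]>>CC[c:10]1[c:9](=[O:8])[cH:4][c:6](OC)[o:7][c:2]1C`. Here O7-C6 forms and C9-C4 forms, giving `CCc1c(C)oc(OC)cc1=O`. The other path puts the substituted carbon at the ketene carbon: `CC[C:10](=[C:9]=[O:8])[C:2](C)=[O:7].CO[C:6]#[CH:4]>>CC[c:10]1[c:9](=[O:8])[c:6](OC)[cH:4][o:7][c:2]1C`. There O7-C4 forms and C9-C6 forms, giving `CC[c:10]1[c:2](C)[o:7][cH:4][c:6](OC)[c:9]1=[O:8]`. Read the two reactions side by side: O7 and C9 are the same ends in both, and only the labels C4 and C6 trade places.

What is open? How long are the forming bonds at each transition state, how far have they come, and how high is each barrier?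

Consider the new bonds with the substituted carbon at the acyl oxygen. The optimised structure has O7-C6 at 2.61 Å and C9-C4 at 2.11 Å at the transition state of the substituted carbon at acyl oxygen path. For the progress of these bonds, by bond order is meant the Wiberg bond order in the IAO basis, at B3LYP-D3(BJ)/def2-SVP. On average the two forming bonds stand at 15% of their change in bond order at the transition state of the substituted carbon at acyl oxygen path.

Now put the substituted carbon at the ketene carbon. There the calculation finds O7-C4 at 2.18 Å and C9-C6 at 2.07 Å at the transition state of the substituted carbon at ketene carbon path. On average the two forming bonds stand at 25% of their change in bond order.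

Where on each path does the saddle point stand? The transition state is early in both paths.

Now to the heights of the two saddle points. The level is ωB97M-V/def2-TZVP//B3LYP-D3(BJ)/def2-SVP in the gas phase and the energies are given in electronic energy, unless something else is named; a barrier is counted from the separated molecules. From the substituted carbon at ketene carbon path to the substituted carbon at acyl oxygen path the barrier in electronic energy above the separated molecules at ωB97M-V/def2-TZVP//B3LYP-D3(BJ)/def2-SVP in the gas phase goes down by 14.2 kcal/mol, from 27.5 kcal/mol to 13.3 kcal/mol. On these barriers, the substituted carbon at acyl oxygen path is favoured over the substituted carbon at ketene carbon path, of the paths computed.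

Does the share of their change that the forming bonds have made at the transition state go along with the barrier? In this pair the lower barrier in electronic energy above the separated molecules at ωB97M-V/def2-TZVP//B3LYP-D3(BJ)/def2-SVP in the gas phase goes with the smaller mean share of their change in bond order that the two forming bonds have made at the transition state.

Next comes the balance between the two new bonds. The synchronicity at the transition state of the substituted carbon at acyl oxygen path, 0.18, is smaller than that at the transition state of the substituted carbon at ketene carbon path, 0.75. With the substituted carbon at the acyl oxygen, which new bond has come further? At the transition state of the substituted carbon at acyl oxygen path, C9-C4 is further along than O7-C6.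

Turning from the saddle points to the two products, the reaction energy in electronic energy between the separate, relaxed molecules of the two sides at ωB97M-V/def2-TZVP//B3LYP-D3(BJ)/def2-SVP in the gas phase on the substituted carbon at ketene carbon path, -61.7 kcal/mol, is higher than that on the substituted carbon at acyl oxygen path, -72.9 kcal/mol. One further pair of barriers closes the account: the barrier in electronic energy above the separated molecules at B3LYP-D3(BJ)/def2-SVP in the gas phase on the substituted carbon at ketene carbon path, 20.6 kcal/mol, is higher than that on the substituted carbon at acyl oxygen path, 7.2 kcal/mol.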